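We start at the reactant end of the path, with the two molecules drawn side by side on the board. On the left we put the tetrazine `C[c:11]1[n:3][n:5][cH:4][n:8][n:10]1`, a six-membered ring of four nitrogens and two carbons. The ring carbons stand opposite each other: C11 bears the methyl group and C4 bears a hydrogen. Between them run two nitrogen pairs, N3 and N5 on one side, N10 and N8 on the other. On the right we put `COC(=O)O[CH:1]=[CH2:6]`, the vinyl carbonate. Its double bond joins C1, which carries the oxygen of the carbonate group, to C6, the methylene end.

Now we write the whole change on one line: `C[c:11]1[n:3][n:5][cH:4][n:8][n:10]1.COC(=O)O[CH:1]=[CH2:6]>>COC(=O)O[C@H:1]1[C@H:4]2[N:5]=[N:3][C@:11](C)([N:10]=[N:8]2)[CH2:6]1`. Two new bonds appear, as C11-C6 forms and C4-C1 forms. C6-C1 drops to a single bond. Around the old ring, C11-N3, C11-N10, N5-C4 and N8-C4 each drop to a single bond, while N3-N5 and N10-N8 each rise to a double bond. In the product, C4 and C11 are linked by three bridges of two atoms each: N5 and N3, N8 and N10, C1 and C6. The carbonate group stays on C1 and the methyl group stays on C11.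

Three questions are open. Where on the path does the transition state lie? How high is it? And do C11-C6 and C4-C1 change together or one after the other?

We agree on our terms for the walk. Unless something else is named, an energy here is an electronic energy at B3LYP-D3(BJ)/def2-SVP in the gas phase, and a barrier is counted from the complex of the two partners. Also, the charges are IAO charges and the bond orders are of Wiberg's kind, in the IAO basis.

The atoms to watch are the two pairs that carry the new bonds, C11 with C6 and C4 with C1. Our opening stop is on the climb. 24% into the stretch of the path in which the bonds change, the electronic energy at B3LYP-D3(BJ)/def2-SVP in the gas phase stands at 12.5 kcal/mol above the complex of the two partners; C11-C6 is 2.37 Å long (bond order 0.14), C4-C1 is 2.46 Å long (0.11).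

Next we go to the top of the path and mark its place on the stretch. The transition state lies at 53% of the stretch of the path in which the bonds change, and judged by how far the bond changes have come, the transition state is central.

How high is this saddle point? The calculation gives a barrier in electronic energy above the complex of the two partners at B3LYP-D3(BJ)/def2-SVP in the gas phase that comes to 18.9 kcal/mol. Right beside it we write a barrier in electronic energy above the complex of the two partners at ωB97M-V/def2-TZVP//B3LYP-D3(BJ)/def2-SVP in the gas phase that comes to 20.9 kcal/mol.

Now the question of sequence, with one marker on the stretch for each new bond. C11-C6 reaches half of its change at 56% of the stretch of the path in which the bonds change, and C4-C1 reaches half of its change at 63% of that stretch. For the profile as a whole, the path has a single stage.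

Past the top we walk on towards the product end and look once more at the same two pairs of atoms. 99% into the stretch of the path in which the bonds change, the electronic energy at B3LYP-D3(BJ)/def2-SVP in the gas phase stands at 7.6 kcal/mol below the complex of the two partners; C11-C6 is 1.61 Å long (bond order 0.91), C4-C1 is 1.70 Å long (0.86).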